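Start with what sits on the reacting atoms. In `Clc1ccc([C:7]#[N+:6][S-:1])cc1` you see S1 with a negative formal charge at one end of the chain, N6 with a positive one in the middle, and C7 at the other end, bonded to a benzene ring that carries a chlorine atom. In `C[Se][CH:3]=[CH2:8]` the double bond joins C3 and C8. C3 bears the methylseleno group and one hydrogen, and C8 is a bare methylene end.

What can happen when the two meet? The ends of the chain can land on the double bond in two ways, and each way two bonds form. Either way the product holds a five-membered ring. On the path named substituted carbon at sulfur, C7-C8 forms and S1-C3 forms, which gives `C[Se][C@@H:3]1[CH2:8][C:7](c2ccc(Cl)cc2)=[N:6][S:1]1`. On the path named substituted carbon at carbon, C7-C3 forms and S1-C8 forms, which gives `C[Se][C@H:3]1[CH2:8][S:1][N:6]=[C:7]1c1ccc(Cl)cc1`. In each, C8-C3 drops to a single bond and C7-N6 drops from a triple to a double bond. You can read the difference off the ring: in the one product the methylseleno carbon sits between S1 and C8, in the other between C7 and C8.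

What would you expect from these structures alone? The forecaster reasoned that the filled orbital of the selenium partner would donate into the empty orbital of the sulfur partner. It thought that the methylseleno group would put the larger lobe of that filled orbital on C8. The forecaster expected the empty orbital to carry its weight mostly on C7. It reasoned that pairing large lobe with large lobe would join C7 to C8 and S1 to C3. The forecaster argued that the long sulfur bond should accommodate the methylseleno group more comfortably than a new carbon-carbon bond beside the aryl ring. The forecaster expected that the substituted carbon at sulfur path would have the lower barrier.

Unless something else is named, an energy here is an electronic energy at ωB97M-V/def2-TZVP on geometries from B3LYP-D3(BJ)/def2-SVP in the gas phase, and a barrier is counted from the separated molecules. The blind forecast that the substituted carbon at sulfur path would have the lower barrier does not hold: the barrier in electronic energy above the separated molecules at ωB97M-V/def2-TZVP//B3LYP-D3(BJ)/def2-SVP in the gas phase on the substituted carbon at sulfur path, 8.9 kcal/mol, and that on the substituted carbon at carbon path, 8.9 kcal/mol, are about the same.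

Now follow each path to its transition state. The bond orders are of Wiberg's kind, in the IAO basis, at B3LYP-D3(BJ)/def2-SVP. Take the substituted carbon at sulfur path: C7-C8 has covered 30% of the way to its product bond order at the transition state of the substituted carbon at sulfur path, and S1-C3 has covered 20% of the way to its product bond order. On average the two forming bonds stand at 25% of their change in bond order. Now the substituted carbon at carbon path: C7-C3 has covered 28% of the way to its product bond order at the transition state of the substituted carbon at carbon path, and S1-C8 has covered 30% of the way to its product bond order. On average the two forming bonds stand at 29% of their change in bond order.

Where do the two barriers stand beside each other? The barrier in electronic energy above the separated molecules at ωB97M-V/def2-TZVP//B3LYP-D3(BJ)/def2-SVP in the gas phase of the substituted carbon at carbon path and that of the substituted carbon at sulfur path lie 0.0 kcal/mol apart, which counts as about the same, and the substituted carbon at sulfur path and the substituted carbon at carbon path lie too close to name a winner.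

What sets the two transition states apart? Begin with their position on the way to the products. The transition state is early in both paths, and the mean share of their change in bond order that the two forming bonds have made at the transition state of the substituted carbon at sulfur path, 25%, and that at the transition state of the substituted carbon at carbon path, 29%, are about the same. How evenly do the two forming bonds move? The synchronicity at the transition state of the substituted carbon at sulfur path, 0.79, is smaller than that at the transition state of the substituted carbon at carbon path, 0.97, and at the transition state of the substituted carbon at carbon path, S1-C8 and C7-C3 are about equally far along.

What about the two rings once they are closed? The reaction energy in electronic energy between the separate, relaxed molecules of the two sides at ωB97M-V/def2-TZVP//B3LYP-D3(BJ)/def2-SVP in the gas phase on the substituted carbon at sulfur path, -53.8 kcal/mol, and that on the substituted carbon at carbon path, -53.7 kcal/mol, are about the same. Finally, turn to the level that supplied the geometries: the barrier in electronic energy above the separated molecules at B3LYP-D3(BJ)/def2-SVP in the gas phase on the substituted carbon at carbon path, 4.3 kcal/mol, is higher than that on the substituted carbon at sulfur path, 3.2 kcal/mol.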